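How far along its path does the saddle point of this step lie, and does the step go with its class in that respect? At the reactant end of the path, before any bond has started to change, stands the lactone `CC(=O)OC[C@]1(C(F)(F)F)CC(=O)O1`. Its ring has four atoms: one oxygen and three carbons. With labels on the reacting atoms, the reaction as drawn is `CC(=O)OC[C@:3]1(C(F)(F)F)[CH2:2][C:1](=O)[O:5]1>>CC(=O)OC[C:3](C(F)(F)F)=[O:5].O=[C:1]=[CH2:2]`. The step drawn here, read from left to right, is a [2+2] cycloreversion of a beta-lactone to a ketene and a carbonyl compound.

Going round the ring of the reactant, C1 is the carbonyl carbon: it carries the carbonyl oxygen and is bonded to the ring oxygen O5 and to the methylene carbon C2. C2 bears two hydrogens and is bonded to C1 and C3. C3 is a quaternary carbon, drawn as a stereocentre. It is bonded to C2 and O5 and carries two groups, a trifluoromethyl group and an acetoxymethyl group. The ester group of the latter stands one methylene away from C3. O5 links C3 to C1 and bears no further group. C2 thus stands next to the carbonyl carbon C1, and O5 stands between C1 and the substituted carbon C3.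

Four bonds of the ring change, and they are all the bonds of the ring. C2-C3 breaks. O5-C1 breaks. These two bonds share no atom, so the ring comes apart into two pieces. C2-C1 rises to a double bond. C3-O5 rises to a double bond.

One molecule goes in and two come out. The piece holding C1 and C2 is ketene, `[CH2:2]=[C:1]=O`, in which C1 has two double bonds, one to C2 and one to its carbonyl oxygen, and C2 is a methylene end. The piece holding C3 and O5 is the ketone `CC(=O)OC[C:3](=[O:5])C(F)(F)F`, in which C3 is a carbonyl carbon with O5 as its oxygen. C3 still carries the trifluoromethyl group and the acetoxymethyl group, and both groups pass through the step as drawn with their bonds unchanged. Every atom in these three structures is formally neutral.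

How far a bond has come means the share that it has made of its change in Wiberg bond order between the path's two ends; energies are electronic, at B3LYP-D3(BJ)/def2-SVP, in the gas phase, counted from the minimum at the reactant end of the path. The step has a barrier of 54.5 kcal/mol and a reaction energy of +29.5 kcal/mol. The saddle point in numbers: C2-C3 1.84 Å (bond order 0.56) and O5-C1 2.27 Å (bond order 0.17). At the saddle point the two breaking bonds have come 63% of their way on the mean; its class, 143 steps computed alike, has a median of 62%, with eight of ten from 55% to 68%: this step lies inside that span. Of these steps the half with a reaction energy of +25.4 kcal/mol or under has its saddle points at a median of 57%, the other half at 65%: in this class the bonds have come less far at the saddle points of the less uphill steps; this step is of the more uphill half. Three classes, computed alike and ordered by their median reaction energies, each with that median and, behind it, the median of how far the bonds have come at its saddle points: 120 steps of the kind a 1,3-dipolar cycloaddition of an azomethine imine to an alkene: -37.5 kcal/mol, 31%; 162 steps of the kind a [3,3]-sigmatropic rearrangement of an allylic cyanate or thiocyanate to an isocyanate or isothiocyanate: -29.8 kcal/mol, 38%; this step's own class, 143 steps: +25.4 kcal/mol, 62%. In this step's class the bonds have come within 7 points of the class's median in eight of ten or more of the steps: so much to allow for on a next step of the class; less far the less uphill that next step is.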